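`CC/[CH:8]=[N+:1](/C)[O-:3].C[C:6](C=O)=[CH2:5]>>CC[C@H:8]1[N:1](C)[O:3][C@@:6](C)(C=O)[CH2:5]1`

`C=C/[CH:8]=[N+:1](/C)[O-:3].C[C:6](C=O)=[CH2:5]>>C=C[C@H:8]1[N:1](C)[O:3][C@@:6](C)(C=O)[CH2:5]1`

The two reactions shown share their class: either one, taken from left to right as drawn, is a 1,3-dipolar cycloaddition of a nitrone to an alkene.

The single change between the two structures is the group on C8: an ethyl group in the ethyl member, a vinyl group in the vinyl member. On the left-hand side of each reaction stand two separate molecules. One is the nitrone, in which C8 is double-bonded to N1, N1 carries a formal positive charge and is bonded to O3, and O3 carries a formal negative charge. The other is the alkene, the same molecule in both members, with a double bond between C5 and C6 and with a methyl group and a formyl group on C6. On the right-hand side of each reaction stands one neutral molecule, the product, which holds a five-membered ring of C8, N1, O3, C6 and C5. Two bonds of that ring are absent from the left-hand side: C8-C5 forms and O3-C6 forms. C8-N1 drops to a single bond, and C5-C6 drops to a single bond. The formal charges on N1 and O3 are gone. The changed group stands directly on C8, an atom whose bonds change: on the left-hand side on the carbon double-bonded to N1, on the right-hand side on a ring carbon bonded to N1 and C5.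

The four reaction energies are electronic energies, computed at B3LYP-D3(BJ)/def2-SVP; two reaction energies within 1.0 kcal/mol of each other are too close to call; otherwise the more negative one is named as the lower; the four numbers rest on the structures optimised in the gas phase; one definition serves both members: right-hand side less left-hand side, taken between the separate, relaxed molecules of the two sides.

The reaction energies in the gas phase are -25.2 kcal/mol (the ethyl member) and -22.5 kcal/mol (the vinyl member), so that the ethyl member lies 2.7 kcal/mol lower.

In a conductor-like polarizable continuum model of toluene the reaction energy of the ethyl member is -23.0 kcal/mol and that of the vinyl member -19.7 kcal/mol, so that the ethyl member lies 3.3 kcal/mol lower.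

The difference, the vinyl member's reaction energy less the ethyl member's, is what a formal exchange would cost or give: the vinyl member's reaction forwards together with the ethyl member's backwards.

Putting the conductor-like model of toluene in place of the gas phase shifts the ethyl member's reaction energy by +2.2 kcal/mol and the vinyl member's by +2.8 kcal/mol; with its sign, the difference is +2.7 kcal/mol before and +3.3 kcal/mol after the change, 0.6 kcal/mol apart.

For this class the count runs over 542 pairs, which draw on 654 reactions: a pair's difference changes by a median of 0.4 kcal/mol, against 2.2 kcal/mol for a reaction energy alone, both as sizes; in eight pairs out of ten the change is 0.8 kcal/mol or less; for the 389 pairs that can be ranked in the gas phase, the ranking in the conductor-like model of toluene is the same in 359, reversed in none and too close to call in 30; this pair is one of the pairs counted for the class.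

For a pair of the class that was not counted, the difference in the conductor-like model of toluene can be put equal to the one in the gas phase, a rule that is off by 0.8 kcal/mol or less eight times out of ten; the ranking is kept in 359 of 389 ranked pairs; single reaction energies are shifted at least twice as much, 2.2 kcal/mol against 0.4 kcal/mol in the median; the accuracy of the continuum model is not what these counts test.

The rule, applied to this pair, misses by 0.6 kcal/mol, within the 0.8 kcal/mol allowed; in the gas phase as in the conductor-like model of toluene, the lower reaction energy belongs to the ethyl member.

How often such an estimate holds was counted on some computed cases of the class; for further cases it may hold less often.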